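The question is how high the barrier of the step `CCOc1cc(C)[n:9][c:3]([N:2]=[N+:5]=[N-:7])c1>>CCOc1cc(C)[n:9]2[c:3](c1)[n:2][n:5][n:7]2` stands, and how far that number moves with the level of theory and the medium.

N9 is the nitrogen of the pyridine ring. Its neighbour C3 carries the azide chain through N2, and the chain runs on over N5 to the terminal N7. The other neighbour of N9 carries a methyl group, and an ethoxy group stands on the ring carbon para to N9. The new bond is N9-N7, which forms as the chain closes back onto the ring nitrogen. The product has a five-membered ring fused to the six-membered one.

As drawn, from left to right, this step is an azide-tetrazole ring closure.

The forecaster reasoned that the azide chain would have to bend toward N9 to bring N7 within reach. It thought that this bending and a partial disturbance of the pyridine ring would make up the cost of the climb. The forecaster argued that the methyl and ethoxy groups would feed electron density to N9 and would ease the attack on N7. The forecaster reasoned that the new bond and the new ring would outweigh what the pyridine ring and the azide chain would give up. It expected the methyl and ethoxy groups to push the balance toward the closed form.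

The level is ωB97M-V/def2-TZVP//B3LYP-D3(BJ)/def2-SVP in the gas phase, the energies are given in electronic energy and a barrier is counted from the minimum at the reactant end of the path, unless something else is named.

The calculation finds a barrier of 19.0 kcal/mol above the minimum at the reactant end of the path, in electronic energy at ωB97M-V/def2-TZVP//B3LYP-D3(BJ)/def2-SVP in the gas phase.

The blind forecast of 21.0 kcal/mol for the barrier in electronic energy above the minimum at the reactant end of the path at ωB97M-V/def2-TZVP//B3LYP-D3(BJ)/def2-SVP in the gas phase was 2.0 kcal/mol too high, which counts as a hit.

The same saddle point can now be read at other levels. Level after level on the same structures (the saddle point and the minima on both sides, from B3LYP-D3(BJ)/def2-SVP), the barrier in electronic energy above the minimum at the reactant end of the path in the gas phase reads 19.2 kcal/mol at B3LYP-D3(BJ)/def2-SVP, 16.6 kcal/mol at B3LYP-D3(BJ)/6-31G(d), 19.3 kcal/mol at B3LYP-D3(BJ)/def2-TZVP, 19.0 kcal/mol at PBE0-D3(BJ)/def2-TZVP and 19.0 kcal/mol at ωB97M-V/def2-TZVP.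

Two of these changes alter the basis set and keep the functional. In the first of them, going from B3LYP-D3(BJ)/def2-SVP to B3LYP-D3(BJ)/6-31G(d)//B3LYP-D3(BJ)/def2-SVP, in electronic energy in the gas phase, lowers the barrier, counted from the minimum at the reactant end of the path, by 2.6 kcal/mol. In the second, going from B3LYP-D3(BJ)/def2-SVP to B3LYP-D3(BJ)/def2-TZVP//B3LYP-D3(BJ)/def2-SVP, in electronic energy in the gas phase, moves the barrier, counted from the minimum at the reactant end of the path, by 0.1 kcal/mol: the two values count as about the same. With a new functional and a new basis set at once, going from B3LYP-D3(BJ)/def2-SVP to PBE0-D3(BJ)/def2-TZVP//B3LYP-D3(BJ)/def2-SVP, in electronic energy in the gas phase, moves the barrier, counted from the minimum at the reactant end of the path, by 0.2 kcal/mol: the two values count as about the same.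

The medium comes last, with two continuum models for each of two solvents. Take the first solvent: the barrier, counted from the minimum at the reactant end of the path, falls by 1.2 kcal/mol on the way from the gas phase into a conductor-like polarizable continuum model of acetonitrile, at B3LYP-D3(BJ)/def2-SVP, in electronic energy. With its second model, the barrier, counted from the minimum at the reactant end of the path, falls by 2.0 kcal/mol on the way from the gas phase into the SMD (solvation model based on density) continuum model of acetonitrile, at B3LYP-D3(BJ)/def2-SVP, in electronic energy. Turning to the other solvent, the barrier, counted from the minimum at the reactant end of the path, moves by 0.6 kcal/mol on the way from the gas phase into a conductor-like polarizable continuum model of toluene, at B3LYP-D3(BJ)/def2-SVP, in electronic energy: the two values count as about the same. With that solvent's second model, the barrier, counted from the minimum at the reactant end of the path, falls by 1.3 kcal/mol on the way from the gas phase into the SMD (solvation model based on density) continuum model of toluene, at B3LYP-D3(BJ)/def2-SVP, in electronic energy.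

What remains is where the step leads. The step has a reaction energy that comes to -0.5 kcal/mol between the minima at the two ends of the path, in electronic energy at B3LYP-D3(BJ)/def2-SVP in the gas phase. It has a reaction energy that comes to -5.7 kcal/mol between the minima at the two ends of the path, in electronic energy at ωB97M-V/def2-TZVP//B3LYP-D3(BJ)/def2-SVP in the gas phase. The blind forecast of -5.0 kcal/mol for the reaction energy in electronic energy between the minima at the two ends of the path at ωB97M-V/def2-TZVP//B3LYP-D3(BJ)/def2-SVP in the gas phase was 0.7 kcal/mol too high, which counts as a hit.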